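`C=N/[CH:7]=[C:2](\[OH:4])[C:8](=C)C`

On C2 of the reactant sit a hydroxyl group, O4 with its hydrogen, and an isopropenyl group attached through C8, while C7, joined to C2 by a double bond, bears one hydrogen and the nitrogen of an imine whose other end is a methylene carbon: `C=N/[CH:7]=[C:2](\[OH:4])[C:8](=C)C>>[H]/[O+:4]=[C-:2]\[CH:7](N=C)[C:8](=C)C`. This step is classed by the bonds that change in it: a carbon-carbon bond forms, a carbon-carbon bond breaks, a carbon-oxygen single bond becomes a double bond and a carbon-carbon double bond becomes a single bond; the other members are steps that start from one molecule, taken from a public data set and computed anew, that share this pattern. The sorting looks at the changing bonds and at which of them share an atom, at nothing beyond in the molecule; the members hold up to 10 non-hydrogen atoms. The reactant is an open-chain enol with three double bonds: the imine, C2-C7 and the double bond from C8 to its methylene end, with a methyl group as the third substituent on C8. The isopropenyl group shifts from C2 to the neighbouring C7: C2-C8 breaks and C7-C8 forms in the same step. C2-C7 drops to a single bond, and C2-O4 rises to a double bond. At the saddle point, C2, C7 and C8 form a ring of three atoms, and O4 lies outside it. In the product, C7 is a saturated carbon bearing hydrogen, the imine nitrogen, C8 and C2. C2 has two neighbours, C7 and O4, and carries a formal negative charge, while O4, bonded to its hydrogen, carries a formal positive charge. The geometries come from B3LYP-D3(BJ)/def2-SVP; the barriers, electronic energies in the gas phase, count from the minimum at the reactant end of the path. 78.9 kcal/mol at M06-2X/def2-TZVP, 78.3 kcal/mol at ωB97M-V/def2-TZVP: this step's barrier moves by -0.6 kcal/mol between the two. The 73 steps of its class computed alike show -1.0 kcal/mol in the median for that change, eight of ten between -1.7 kcal/mol and 0.0 kcal/mol: this step lies inside that span. What carries over to a next step computed alike is the barrier at M06-2X/def2-TZVP plus the class's median, with an allowance of 1.0 kcal/mol, as an estimate of the barrier at ωB97M-V/def2-TZVP: it held in eight of ten or more of these steps. For this step the sum of 78.9 kcal/mol and the median is 77.9 kcal/mol; the barrier at ωB97M-V/def2-TZVP is 78.3 kcal/mol, 0.4 kcal/mol away, within the allowance; without the median the distance is 0.6 kcal/mol. This step belongs to the 73 steps counted.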